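Pair to keep straight: `COC(=O)[N-:2][N+:8](C)=[CH2:4].NC(=O)[CH:5]=[CH2:3]>>COC(=O)[N:2]1[N:8](C)[CH2:4][C@@H:5](C(N)=O)[CH2:3]1` and `COC(=O)[N-:2][N+:8](C)=[CH2:4].C[CH:5]=[CH2:3]>>COC(=O)[N:2]1[N:8](C)[CH2:4][C@@H:5](C)[CH2:3]1`.

The pair shown is made of two reactions of a single class: from left to right as drawn, a 1,3-dipolar cycloaddition of an azomethine imine to an alkene each time.

Same in both: the left-hand side has the same azomethine imine, with a methoxycarbonyl group on N2. N2 carries the formal negative charge. N8 carries the formal positive charge and a methyl group, and it is double-bonded to the methylene carbon C4. Beside this molecule stands an alkene, with C5 double-bonded to the methylene carbon C3. The right-hand side of each reaction is one neutral molecule, a five-membered ring running N2, N8, C4, C5, C3 and back to N2.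

Bond changes, once for both: C4-C5 forms and N2-C3 forms. C4-N8 drops to a single bond, and C5-C3 drops to a single bond. No connection between labelled atoms is gone altogether, but the two formal charges are.

The one changed group sits on C5: a carbamoyl group in the carbamoyl member, a methyl group in the methyl member. Note to self: the methyl on N8 belongs to both members and gives the methyl member its name in no way. On the left-hand side the group stands directly on an alkene carbon whose bonds change. On the right-hand side it stands on the ring carbon C5, directly on one end of the new bond C4-C5 and next to C3, the carbon end of the new bond N2-C3.

Two reaction energies within 1.0 kcal/mol of each other are too close to call; otherwise the more negative one is named as the lower; either member's reaction energy is a difference between the separate, relaxed molecules of the two sides: right-hand side less left-hand side; neither the level nor the medium changes: each number is a reaction energy at B3LYP-D3(BJ)/def2-SVP in the gas phase; the four numbers rest on the structures optimised at B3LYP-D3(BJ)/def2-SVP, on which the harmonic frequencies are computed at the same level; a molecule's zero-point-corrected energy takes in, beside the electronic energy, the energy that its harmonic vibrations keep at absolute zero.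

In electronic energy, -51.1 kcal/mol is computed as the reaction energy of the carbamoyl member, -49.7 kcal/mol as that of the methyl member; the difference comes to 1.4 kcal/mol, and the lower value belongs to the carbamoyl member.

The carbamoyl member has a reaction energy of -45.8 kcal/mol in the zero-point-corrected energy, the methyl member one of -44.7 kcal/mol; the two differ by 1.1 kcal/mol, with the carbamoyl member the lower.

Run the methyl member's reaction forwards and the carbamoyl member's backwards, on paper: the energy of that exchange is the methyl member's reaction energy less the carbamoyl member's.

The step from electronic energy to the zero-point-corrected energy changes the reaction energy of the carbamoyl member by +5.3 kcal/mol and that of the methyl member by +5.0 kcal/mol; the difference between the two changes by 0.3 kcal/mol, from +1.4 kcal/mol to +1.1 kcal/mol.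

For 113 pairs from 146 reactions of the class, signs aside, the median is 4.8 kcal/mol for a reaction energy's shift and 0.3 kcal/mol for a difference's change, and 0.5 kcal/mol bounds the change in eight pairs out of ten; a lower member is named in electronic energy in 82 pairs; in the zero-point-corrected energy that member stays lower in 77, gives way in none, and the call is too close in 5; this pair is part of that count.

On a further pair from this class, take the difference as it stands in electronic energy and use that value in the zero-point-corrected energy: eight pairs out of ten stay within 0.5 kcal/mol; of the 82 ranked pairs the ranking survives in 77; single reaction energies are shifted at least twice as much, 4.8 kcal/mol against 0.3 kcal/mol in the median; agreement between the two settings is counted; the accuracy of the harmonic treatment is a separate matter.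

Carried over unchanged, this pair's difference would be off by 0.3 kcal/mol, within the 0.5 kcal/mol allowed; in electronic energy as in the zero-point-corrected energy, the lower reaction energy belongs to the carbamoyl member.

How often such an estimate holds was counted on some computed cases of the class; for further cases it may hold less often.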